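`C[C:1]1=[CH:11][CH2:10][CH2:13][CH:2]=[C:3]1C=O.N#C/[CH:8]=[CH:7]/C#N`

Four bonds to hydrogen have to be made or broken, H10-C8, H13-C7, H10-C10 and C13-H13, in the reaction `C[C:1]1=[CH:11][CH2:10][CH2:13][CH:2]=[C:3]1C=O.N#C/[CH:8]=[CH:7]/C#N>>C[c:1]1[cH:11][cH:10][cH:13][cH:2][c:3]1C=O.N#C[CH2:8][CH2:7]C#N`.

As drawn, from left to right, this step is a transfer of two hydrogens from a dihydroarene to an alkene, drawn as one step.

What is the ring molecule on the left? It is a six-membered carbon ring with two drawn double bonds, C1-C11 and C2-C3, and two neighbouring methylene carbons, C10 and C13. H10 stands on C10 and H13 on C13.

What else sits on that ring? A methyl group stands on C1 and a formyl group on C3, and these two ring carbons are adjacent.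

What is the second molecule on the left? It is an alkene with a double bond between C7 and C8, drawn trans, and a cyano group stands on each of these two carbons.

Which bonds are new on the product side? H10-C8 forms and H13-C7 forms, which places H10 on C8 and the former H13 on C7.

Which bonds are gone? H10-C10 breaks and C13-H13 breaks.

What becomes of the ring? It is a benzene ring on the right: C10-C13, C10-C11 and C13-C2 gain double-bond character, while C1-C11 and C2-C3 stop being drawn as localised double bonds.

What becomes of the alkene? C8-C7 drops to a single bond, and the molecule is succinonitrile, a saturated chain of two methylene carbons between two cyano groups.

The geometries, the harmonic frequencies and the energies all come from one level, B3LYP-D3(BJ)/def2-SVP in the gas phase; the class is one in which two molecules become two others; both reaction energies are taken between the separate, relaxed molecules of the two sides, the reactant side's energy being taken off the product side's; 298.15 K, every species an ideal gas at 1 atm. The correction of this step is +1.4 kcal/mol: its reaction energy is -37.5 kcal/mol in electronic energy and -36.1 kcal/mol in free energy. By itself the entropy term is +0.3 kcal/mol: no molecule is gained or lost, so little free motion is traded for vibration or back; the remaining +1.1 kcal/mol of the correction comes from zero-point energy and thermal enthalpy. Class aside, over 2,071 computed steps in which two molecules become two others, none larger than 23 non-hydrogen atoms, the median correction is +1.9 kcal/mol, four in five from +0.1 kcal/mol to +3.7 kcal/mol; so a step of no known class is estimated by its electronic reaction energy plus 1.9 kcal/mol, with 1.8 kcal/mol as the margin. A step run backwards has the opposite correction, though, so that estimate holds only for steps like those counted. In this one class 42 steps are counted: median correction +1.2 kcal/mol, four fifths of them between +0.2 kcal/mol and +1.7 kcal/mol; this step lies inside that range. The reaction energy in free energy of a further step of this class is estimated by its electronic reaction energy plus 1.2 kcal/mol, the margin being 1.0 kcal/mol, that range's farthest reach from its median; both margins are on the correction between the two kinds of energy, neither on the level's own error. On this step, by the count of molecules alone, -37.5 kcal/mol plus 1.9 kcal/mol gives -35.6 kcal/mol, 0.5 kcal/mol from the computed -36.1 kcal/mol: inside the count's margin of 1.8 kcal/mol. By the class's rule the estimate is -37.5 kcal/mol plus 1.2 kcal/mol, or -36.3 kcal/mol: a gap of 0.2 kcal/mol to the computed -36.1 kcal/mol, inside that rule's margin of 1.0 kcal/mol; on this step the class's rule is the closer of the two.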